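Which bonds change in `CC1C=[N:4][C:1](=O)[CH:3]=[C:2]1O>>CC1C=[N:4][C:2]1(O)[CH:3]=[C:1]=O`, how far apart do two kinds of calculation put the barrier of this step, and what is to be allowed for on a next step of its class?

C2-N4 forms and C1-N4 breaks in this one step. Its class: steps of two public data sets, computed anew, in which bonds between the same elements form, break and change their order in the same pattern. The reactant is a single six-membered ring made up of one nitrogen, N4, and five carbons. N4 stands in a double bond to a ring carbon bearing one hydrogen and in a single bond to C1. C1 is a carbonyl carbon, double-bonded to its oxygen and joined to N4 and C3. C3 bears one hydrogen and stands in a double bond to C2. C2 carries a hydroxyl group and is joined to the sixth ring atom, a saturated carbon with a methyl group and one hydrogen, and that carbon links back to the carbon double-bonded to N4. Two ring atoms separate C2 from N4 in either direction around the ring. One molecule gives one molecule, and every hydrogen stays on its atom. At the saddle point C1, C2, C3 and N4 form a ring of four atoms.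

New in the product is a ring of four atoms, closed by C2-N4 and made up of N4, C2, the methyl-bearing carbon and the carbon double-bonded to N4. C2 now bears the hydroxyl group and a side chain through C3: C2-C3 drops to a single bond and C1-C3 rises to a double bond, so C3 and C1 form a ketene unit, with C1 double-bonded to its oxygen.

Gas phase, electronic energies, barriers from the minimum at the reactant end of the path; the geometries come from B3LYP-D3(BJ)/def2-SVP. This step's barrier is 82.5 kcal/mol at M06-2X/def2-TZVP and 79.6 kcal/mol at ωB97M-V/def2-TZVP: it moves by -2.9 kcal/mol. The class's own record, 181 steps computed alike: a median move of -1.5 kcal/mol, eight of ten from -2.2 kcal/mol to -0.9 kcal/mol: this step lies under the lower end of that span. A next step of this class computed alike: its barrier at M06-2X/def2-TZVP plus the class's median, give or take 0.7 kcal/mol, is what to expect at ωB97M-V/def2-TZVP: it held in eight of ten or more of these steps. This step's own sum, 81.0 kcal/mol, misses its barrier at ωB97M-V/def2-TZVP by 1.4 kcal/mol: more than the allowance; taken as it is, the barrier at M06-2X/def2-TZVP misses that at ωB97M-V/def2-TZVP by 2.9 kcal/mol; this step is itself among the 181 steps counted.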